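`CC(C)(C)[C:4]#[N+:6][N-:1][C:3](C)=[C:5](C)[CH3:9]`

A tert-butyl group sits on C4, the nitrile carbon of the dipole, and C9 is the carbon of a methyl group on C5. H9 is one of the three hydrogens of that methyl group, and C3 and C5 each bear one further methyl group. The reaction as drawn is `CC(C)(C)[C:4]#[N+:6][N-:1][C:3](C)=[C:5](C)[CH3:9]>>CC(C)(C)/[CH:4]=[N:6]/[N:1]=[C:3](/C)[C:5](C)=[CH2:9]`. As drawn, from left to right, this step is a [1,6] shift of hydrogen from a methyl group, cis to the dipole on the far carbon of the vinyl group, to the nitrile carbon of an N-vinyl nitrile imine, giving an azine. This shift is one of two rival steps of this nitrile imine, and this calculation does not show it to beat the other, ring closure to a 4H-pyrazole.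

The left side is a single molecule, `C[C:5]([CH3:9])=[C:3](C)[N-:1][N+:6]#[C:4]C(C)(C)C`, with a formal plus on N6 and a formal minus on N1. C4 and N6 share a triple bond there, and the vinyl group on N1 has its double bond between C3 and C5. The right side is also a single molecule, `[CH2:9]=[C:5](C)/[C:3](C)=[N:1]\[N:6]=[CH:4]\C(C)(C)C`, an azine that carries no formal charges. The new bond on the product side is H9-C4, which turns the nitrile carbon into a carbon bearing a hydrogen. The bond that is gone is H9-C9. C9 ends up as a methylene end: C9-C5 rises to a double bond. C5-C3 drops to a single bond, and C3-N1 rises to a double bond. N6-C4 is drawn triple on the left and double on the right.

The class is one in which one molecule becomes another; the geometries, the harmonic frequencies and the energies all come from one level, B3LYP-D3(BJ)/def2-SVP in the gas phase; the two reaction energies told here are taken between the reactant and the product, each at its lowest located minimum, as the product side's energy less the reactant side's. The electronic reaction energy of this step, -19.8 kcal/mol, becomes -19.6 kcal/mol with zero-point energy: the correction amounts to +0.2 kcal/mol. Every vibration keeps some energy even at absolute zero, its zero-point energy, and the correction is the change of that energy; as many molecules leave as entered, and what changes is how stiff the vibrations are. Over 17,607 computed steps of every class in which one molecule becomes another (up to 26 non-hydrogen atoms), the corrections centre on a median of 0.0 kcal/mol, with four in five between -0.9 kcal/mol and +1.9 kcal/mol; so the rule by the count of molecules reads, for a step of no known class: its electronic reaction energy unchanged, with 1.9 kcal/mol as the margin. In this one class 99 steps are counted: median correction +0.7 kcal/mol, four fifths of them between +0.3 kcal/mol and +1.0 kcal/mol; this step's own correction lies under that range. On a further step of the class the estimate of the reaction energy with zero-point energy is its electronic reaction energy plus 0.7 kcal/mol, with a margin of 0.4 kcal/mol, that range's farthest reach from its median, which covers at least four in five of the counted steps; neither margin says how accurate a reaction energy is at this level: each measures the spread of the correction; 0.4 kcal/mol on a median correction of 0.7 kcal/mol: more than half: what the class adds for a further step is the direction of the correction more than a number. On this step the rule by the count of molecules adds nothing: -19.8 kcal/mol against -19.6 kcal/mol computed, 0.2 kcal/mol apart, inside the count's margin of 1.9 kcal/mol. Worked with the class's median, -19.8 kcal/mol plus 0.7 kcal/mol comes to -19.1 kcal/mol, which lies 0.5 kcal/mol from the computed -19.6 kcal/mol, outside the class's margin of 0.4 kcal/mol; here the rule by the count of molecules comes nearer. With the geometries unchanged, a better level, ωB97M-V/def2-TZVP, gives this step an electronic reaction energy of -27.9 kcal/mol.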